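`c1csc([C:8]#[CH:9])c1.Cl[B:4](Cl)[Cl:7]`

Start with what sits where on the drawing. C8 is the internal alkyne carbon and carries the thiophene ring, attached at the ring carbon next to sulfur. C9 is the terminal alkyne carbon and carries a hydrogen. B4 is the boron of boron trichloride, and Cl7 is one of its three chlorines. The reaction as drawn is `c1csc([C:8]#[CH:9])c1.Cl[B:4](Cl)[Cl:7]>>Cl[B:4](Cl)/[C:8](c1cccs1)=[CH:9]\[Cl:7]`. The step drawn here, read from left to right, is a haloboration of an alkyne, boron and the halogen adding to one side over four centres. In the drawn product B4 sits on C8 with two chlorines still on it, and Cl7 sits on C9 beside that carbon's hydrogen. Two new bonds form, C8-B4 and C9-Cl7, and B4-Cl7 breaks.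

From these structures alone one would expect a four-centre event in which the empty orbital of boron engages the triple bond. The forecaster reasoned that boron would reach the triple bond first. It reasoned that B4-Cl7 would weaken as boron took on a fourth neighbour. The forecaster argued that the transfer of Cl7 to C9 would lag and finish past the transition state. So C8-B4 should form ahead of C9-Cl7. It judged that the transition state would be central, since the four-centre geometry would force progress on both new bonds. The forecaster guessed a barrier height for a four-centre transition state of this kind. It expected a path in two stages, with boron attached before the chlorine moved.

Now to the calculation. Barriers are counted from the complex of the two partners; unless something else is named they are given in electronic energy, in the gas phase, at B3LYP-D3(BJ)/def2-SVP. Charges are IAO charges and bond orders are Wiberg bond orders in the IAO basis.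

Where on the path does the transition state lie? The transition state comes at 40% of the stretch of the path in which the bonds change. The blind forecast that the transition state would be central holds: the three forming and breaking bonds have made 40% of their change in bond order at the transition state, on average: by that measure (under 40% early, over 60% late) it is central; where it lies on the way, in per cent of the stretch, is another measure.

How high does that point stand? The calculation arrives at a barrier in electronic energy above the complex of the two partners at ωB97M-V/def2-TZVP//B3LYP-D3(BJ)/def2-SVP in the gas phase that comes to 23.5 kcal/mol. Beside it stands a barrier in electronic energy above the complex of the two partners at B3LYP-D3(BJ)/def2-SVP in the gas phase that comes to 21.9 kcal/mol. The blind forecast of 24.0 kcal/mol for the barrier in electronic energy above the complex of the two partners at B3LYP-D3(BJ)/def2-SVP in the gas phase lies 2.1 kcal/mol over the calculated value.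

Do the bonds at C8 and C9 change together or one after the other? The blind forecast that C8-B4 would change before C9-Cl7 along the path holds: along the path C9-Cl7 lags behind C8-B4. Each of the three bonds can be timed: C8-B4 is half changed at 31% of the stretch of the path in which the bonds change, C9-Cl7 is half changed at 51% of that stretch and B4-Cl7 is half changed at 55% of that stretch. For the breaking bond B4-Cl7, along the path B4-Cl7 lags behind C8-B4. Along the path C9-Cl7 and B4-Cl7 change together. As for the overall shape, the blind forecast that the path would run in two stages does not hold: the path runs in one stage.

Watch C9 and Cl7 next. At 50% of the stretch of the path in which the bonds change the electronic energy at B3LYP-D3(BJ)/def2-SVP in the gas phase is 20.2 kcal/mol above the complex of the two partners, with C8-B4 at 1.65 Å (bond order 0.74), C9-Cl7 at 2.26 Å (0.49), B4-Cl7 at 2.00 Å (0.70). Then turn to B4 and Cl7. At 98% of that stretch the energy is -4.2 kcal/mol, with C8-B4 at 1.57 Å (bond order 0.92), C9-Cl7 at 1.78 Å (1.00), B4-Cl7 at 2.60 Å (0.14). The point at 98% of that stretch is not the path's end: its energy stands 8.0 kcal/mol above the minimum at the product end of the path. The step as a whole has a reaction energy in electronic energy between the minima at the two ends of the path at B3LYP-D3(BJ)/def2-SVP in the gas phase that comes to -12.2 kcal/mol.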